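In `C[C:4]1=[CH:1][CH:8]=[CH:9]C1.CCOC(=O)[C:5]#[CH:6]>>CCOC(=O)[C:5]1=[CH:6][C@H:9]2C[C@:4]1(C)[CH:1]=[CH:8]2`, the five-membered ring of the first reactant carries a methyl group on C4, and a ring methylene links C4 to C9, which bears a hydrogen. The chain C4, C1, C8, C9 runs between these two carbons. On the alkyne, C5 carries the ethyl ester group and C6 carries a hydrogen. Two bonds form, C4-C5 and C9-C6, so the methyl-bearing carbon meets the ester-bearing carbon. C1-C8 rises to a double bond, while C4-C1 and C8-C9 each drop to a single bond. C5-C6, triple as drawn, stands as a double bond in the product `CCOC(=O)[C:5]1=[CH:6][C@@H:9]2[CH:8]=[CH:1][C@@:4]1(C)C2`, where the methylene forms a one-carbon bridge between C4 and C9. At the saddle point the reacting atoms C4, C1, C8, C9, C6 and C5 form a ring of six atoms. The step drawn here, read from left to right, is a Diels-Alder reaction with an alkyne as the dienophile. Turning an acyl group about its bond to the alkyne carbon can give more than one saddle point, and only one of them is given here, so its barrier is not shown to be the lowest; in a check of twelve reactions of ester and ketone alkynes (b3lyp-d3bj with def2-svp, three starts each, one group turned) two or three were found, the next about as high as the lowest on ten.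

How high does this saddle point stand, and how far does the number differ from level to level? The saddle point and the minima on both sides were optimised at B3LYP-D3(BJ)/def2-SVP, and each other level is a single point on those geometries. Here the level is B3LYP-D3(BJ)/def2-SVP in the gas phase, energies are told in electronic energy and a barrier is measured from the separated molecules, save where something else is named. The calculation assigns the step a 6.9 kcal/mol barrier at B3LYP-D3(BJ)/def2-SVP in the gas phase, in electronic energy, above the separated molecules. A single point that keeps the basis set of the optimisation yields a 4.8 kcal/mol barrier at PBE0-D3(BJ)/def2-SVP//B3LYP-D3(BJ)/def2-SVP in the gas phase, in electronic energy, above the separated molecules. A second one with that basis set brings an 11.8 kcal/mol barrier at ωB97X-D/def2-SVP//B3LYP-D3(BJ)/def2-SVP in the gas phase, in electronic energy, above the separated molecules. A change of basis set as well comes with an 11.1 kcal/mol barrier at M06-2X/6-31G(d)//B3LYP-D3(BJ)/def2-SVP in the gas phase, in electronic energy, above the separated molecules.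

What of the product side? For the passage from reactants to `CCOC(=O)C1=C[C@@H]2C=C[C@@]1(C)C2`, the optimisation level assigns a reaction energy of -41.8 kcal/mol at B3LYP-D3(BJ)/def2-SVP in the gas phase, in electronic energy, between the separate, relaxed molecules of the two sides. The first single point with the same basis set returns a reaction energy of -51.7 kcal/mol at PBE0-D3(BJ)/def2-SVP//B3LYP-D3(BJ)/def2-SVP in the gas phase, in electronic energy, between the separate, relaxed molecules of the two sides. The second returns a reaction energy of -47.0 kcal/mol at ωB97X-D/def2-SVP//B3LYP-D3(BJ)/def2-SVP in the gas phase, in electronic energy, between the separate, relaxed molecules of the two sides. The single point with the other basis set returns a reaction energy of -44.7 kcal/mol at M06-2X/6-31G(d)//B3LYP-D3(BJ)/def2-SVP in the gas phase, in electronic energy, between the separate, relaxed molecules of the two sides.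

How large is each shift of the barrier against the level of the geometry? For the first single point, going from B3LYP-D3(BJ)/def2-SVP to PBE0-D3(BJ)/def2-SVP//B3LYP-D3(BJ)/def2-SVP, in electronic energy in the gas phase, lowers the barrier, counted from the separated molecules, by 2.1 kcal/mol. For the second, going from B3LYP-D3(BJ)/def2-SVP to ωB97X-D/def2-SVP//B3LYP-D3(BJ)/def2-SVP, in electronic energy in the gas phase, raises the barrier, counted from the separated molecules, by 4.9 kcal/mol. And with the basis set changed too, going from B3LYP-D3(BJ)/def2-SVP to M06-2X/6-31G(d)//B3LYP-D3(BJ)/def2-SVP, in electronic energy in the gas phase, raises the barrier, counted from the separated molecules, by 4.2 kcal/mol.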